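What could the forecaster see, and what could it not? It had the structures, the bonds that change, the level and the medium, and it had no number from the calculation. The step as drawn is `c1(nc([c:3](cn1[C@H]1[C@H](O)[C@H](O)[C@@H](C)O1)[CH:5]=[CH2:2])N)=O.[CH2:4][N:9](C)C>>[C@H]1([C@H]([C@H]([C@@H](O1)n1c[c:3]([CH:5][CH2:2][CH2:4][N:9](C)C)c(nc1=O)N)O)O)C`.

What happens here is an addition of a carbon radical to the methylene carbon of a vinyl arene.

Read the labels with care. C2 is the methylene end of the vinyl group, C5 is the other vinyl carbon, and C5 stands on ring carbon C3. C4 is the radical carbon of the dimethylaminomethyl radical, and it is bonded to N9. In the product, C2-C4 is a new bond and the radical centre is drawn at C5. Two things have to be known here: how high the barrier is, and how long C2-C4 is at the saddle point. Neither can be read off a drawing, so all that exists at this stage is a line of reasoning.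

The forecaster reasoned that the nitrogen lone pair next to C4 would make a strongly nucleophilic radical. It thought the vinyl group would sit on a somewhat electron-poor ring, and it expected polar charge transfer to help. The forecaster argued that trading a pi bond for a sigma bond would release energy, and that the new radical would be conjugated. The forecaster concluded that the transition state would be early and that the electronic barrier would be small. The forecaster assumed that bringing two molecules together would cost translational and rotational entropy. It expected the free energy barrier to arise mainly from that cost. An early transition state should leave the forming bond long, well beyond a normal single bond. The forecaster judged that the driving force and the polar assistance would favour a longer distance over a shorter one.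

Now for the answers, and for what stands behind them. Barriers count from the separate molecules, as gas-phase free energy (low modes after Grimme, 1 atm and 298 K). The origin of both energies and geometries is OrbMol v2, a neural network potential.

What does the step as a whole amount to? The calculation finds a reaction energy of -9.8 kcal/mol between the isolated, relaxed molecules of the two sides. And how high is the climb? It comes out as a 16.7 kcal/mol barrier. The blind forecast of 12.5 kcal/mol for the barrier lies 4.2 kcal/mol under the calculated value. The path started from one initial conformer.

What happens to the bonds around the new one? Take C2-C5, the vinyl double bond as drawn: the computed structures have a C2-C5 distance of 1.33 Å at the reactant end of the path, a C2-C5 distance of 1.36 Å in the transition state and a C2-C5 distance of 1.49 Å at the path's product end. C5-C3, the link to the ring, appears with C5-C3 of length 1.47 Å at the start of the path, a C5-C3 distance of 1.46 Å at the saddle and a C5-C3 distance of 1.40 Å at the product end of the path. On the side of the radical, the nitrogen-carbon bond shows N9-C4 of length 1.37 Å at the reactant end of the path, an N9-C4 distance of 1.37 Å at the saddle point and an N9-C4 distance of 1.45 Å at the path's end.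

That leaves the question of the new bond itself. How long is it? The geometries have C2-C4 of length 1.55 Å at the path's product end and a C2-C4 distance of 2.30 Å at the transition state. The guess of 2.36 Å for C2-C4 is 0.06 Å longer than the calculated value. The potential aims to copy ωB97M-V/def2-TZVPD. The energy of the separated reactants was raised by four tenths of a kcal/mol, to agree with DFT on like steps.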